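Question: for the ring closure `C[CH:4]=[O:7].C[C:1](N)=[CH2:8]>>C[CH:4]1[O:7][C:1](C)(N)[CH2:8]1`, describe the course of the reaction along its path, locate the transition state, say how the two new bonds are ordered, and give the barrier.

At the reactant end there are two separate molecules. The aldehyde `C[CH:4]=[O:7]` carries a double bond between the carbonyl carbon C4 and the oxygen O7. The second molecule, `C[C:1](N)=[CH2:8]`, has a double bond between C1 and the methylene carbon C8; C1 also bears a methyl group and an amino group. In the product `C[CH:4]1[O:7][C:1](C)(N)[CH2:8]1` the four labelled atoms make up a four-membered ring that holds one oxygen atom. Reading the two sides against each other gives the list of changes. C8-C4 forms. C1-O7 forms. C1-C8 drops to a single bond, and C4-O7 drops to a single bond as well. All four reacting atoms lie in the ring of the transition state, which is therefore a ring of four atoms.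

Three things are open. Where on the path does the transition state lie? Do the two new bonds change one after the other, and if so in which order? How high is the barrier?

Two conventions are needed for what comes next. On the bonding side, the charges are IAO charges and the bond orders are of Wiberg's kind, in the IAO basis. On the energy side, unless something else is named, an energy here is an electronic energy at B3LYP-D3(BJ)/def2-SVP in the gas phase, and a barrier is counted from the complex of the two partners.

The walk starts at the reactant end of the stretch, where the things to look at are the two distances across which the ring has to close, from the methylene carbon to the carbonyl carbon and from the amino-bearing carbon to the oxygen. The calculation gives that at 1% of the stretch of the path in which the bonds change the electronic energy at B3LYP-D3(BJ)/def2-SVP in the gas phase is 7.6 kcal/mol above the complex of the two partners, with C8-C4 at 2.53 Å (bond order 0.09), C1-O7 at 2.87 Å (0.02).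

The next place to stop is the top of the energy profile. The same two contacts are read again there, each with its length and its bond order, along with the position of this point on the path. The calculation gives that at 54% of that stretch the energy is 32.8 kcal/mol, with C8-C4 at 1.63 Å (bond order 0.81), C1-O7 at 2.38 Å (0.17). This point is the transition state, which settles the question of its location.

The energy of that point is the height of the step: the calculation gives a barrier of 32.8 kcal/mol in electronic energy above the complex of the two partners at B3LYP-D3(BJ)/def2-SVP in the gas phase. A single-point energy on the same geometries gives a barrier of 32.2 kcal/mol in electronic energy above the complex of the two partners at ωB97M-V/def2-TZVP//B3LYP-D3(BJ)/def2-SVP in the gas phase.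

What remains is the sequence of the two ring-closing bonds over the whole path, and here the calculation finds that along the path C8-C4 changes before C1-O7.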